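`[CH:7]#[N+:1][CH2-:5].CC[N:2]=[C:3](C)C`

C7-C3 and C5-N2 are the two bonds to be made in `[CH:7]#[N+:1][CH2-:5].CC[N:2]=[C:3](C)C>>CC[N:2]1[CH2:5][N:1]=[CH:7][C:3]1(C)C`, and no pair of bonded atoms comes apart. The step drawn here, read from left to right, is a 1,3-dipolar cycloaddition of a nitrile ylide to an imine. The nitrile ylide is a chain of three heavy atoms: C7 carries one hydrogen and a triple bond to N1, N1 bears the positive formal charge, and C5 is a methylene end with the negative formal charge. The imine has a double bond between N2 and C3; N2 carries an ethyl group, and C3 carries two methyl groups. The product side holds one neutral molecule with a five-membered ring. C7-C3 forms between the ylide's carbon with one hydrogen and the imine carbon. C5-N2 forms between the methylene end and the imine nitrogen. C3-N2 drops to a single bond. The triple bond of the ylide appears in the product as the ring's double bond. By reaction energy is meant the difference between the separate, relaxed molecules of the two sides; the geometries come from B3LYP-D3(BJ)/def2-SVP and stay the same at both levels; the energies are electronic, in the gas phase. At B3LYP-D3(BJ)/def2-SVP this step's reaction energy is -59.2 kcal/mol; at B3LYP-D3(BJ)/def2-TZVP it is -53.5 kcal/mol: the reaction energy shifts by +5.7 kcal/mol. Within the class, over 45 counted steps, the shift has its median at +5.9 kcal/mol; +5.2 kcal/mol to +7.0 kcal/mol holds eight of ten; this step, one of those counted, lies inside that span. For a further step in this class, the estimate of the reaction energy at B3LYP-D3(BJ)/def2-TZVP is the value at B3LYP-D3(BJ)/def2-SVP plus 5.9 kcal/mol; the margin is 1.1 kcal/mol (how far the span above reaches from its median); the margin tells how well the one level can stand in for the other in this class, not how accurate either is. On this step: -59.2 kcal/mol plus 5.9 kcal/mol gives -53.3 kcal/mol; the value computed at B3LYP-D3(BJ)/def2-TZVP is -53.5 kcal/mol, a gap of 0.2 kcal/mol, inside the margin. This step's reaction energy is better taken from ωB97M-V/def2-TZVP, which on the same geometries gives -64.3 kcal/mol.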